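What changes, bond by bond, between the two sides of `[CH2:5]=[N+:6]=[N-:7].COC[C:8](C)=[S:1]>>COC[C@:8]1(C)[N:7]=[N:6][CH2:5][S:1]1`?

On the left, C8 of the thiocarbonyl compound `COC[C:8](C)=[S:1]` bears a methyl group and a methoxymethyl group and is double-bonded to S1, while C5 of the diazo compound `[CH2:5]=[N+:6]=[N-:7]` bears two hydrogens and is double-bonded to N6. N6 carries a positive formal charge and the terminal N7 a negative one. As drawn, from left to right, this step is a 1,3-dipolar cycloaddition of a diazo compound to a thiocarbonyl group.

The product `COC[C@:8]1(C)[N:7]=[N:6][CH2:5][S:1]1` is a five-membered ring of C8, N7, N6, C5 and S1, with no formal charges. Two bonds form: C5-S1 joins the methylene end of the diazo compound to sulfur, and N7-C8 joins its terminal nitrogen to the thiocarbonyl carbon. C5-N6 drops to a single bond, and S1-C8 drops to a single bond. In the product, C8 bears four different substituents, S1, N7, the methyl group and the methoxymethyl group, and is drawn with one configuration.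

One set of geometries, optimised at B3LYP-D3(BJ)/def2-SVP, serves both levels; each reaction energy is taken between the separate, relaxed molecules of the two sides; all energies are electronic energies in the gas phase. The reaction energy of this step is -31.4 kcal/mol at B3LYP-D3(BJ)/def2-SVP, -28.7 kcal/mol at B3LYP-D3(BJ)/def2-TZVP, a shift of +2.7 kcal/mol. Within the class, over 71 counted steps, the same change of level shifts the reaction energy by +3.5 kcal/mol in the median, by +2.7 kcal/mol to +4.6 kcal/mol in eight of ten; among those counted, this step lies at the lower end of that span. With a further step of this class in hand, its reaction energy at B3LYP-D3(BJ)/def2-SVP plus 3.5 kcal/mol stands for the one at B3LYP-D3(BJ)/def2-TZVP, with a margin of 1.1 kcal/mol, that span's farthest reach from its median; it is the shift's spread that the margin measures: how near either level comes to the true value is another matter. For this step the rule yields -31.4 kcal/mol plus 3.5 kcal/mol, that is -27.9 kcal/mol, against -28.7 kcal/mol at B3LYP-D3(BJ)/def2-TZVP; the difference, 0.8 kcal/mol, is inside the margin. B3LYP-D3(BJ)/def2-TZVP puts this step's reaction energy too high: on the same geometries ωB97M-V/def2-TZVP gives -37.3 kcal/mol.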